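Let us begin with what the drawings give us. We have two trienes on the board, `[CH2:5]=[CH:6]/[CH:3]=[CH:1]\[C:4](=[CH2:8])O[Si](C)(C)C` and `[CH2:5]=[CH:6]/[CH:3]=[CH:1]\[C:4](=[CH2:8])C(F)(F)F`, and they share one chain: C8 doubly bonded to C4, then C1, C3, C6 and the methylene end C5. The labelled change for the first of them reads `C[Si](C)(C)O[C:4](/[CH:1]=[CH:3]\[CH:6]=[CH2:5])=[CH2:8]>>C[Si](C)(C)O[C:4]1=[CH:1][CH:3]=[CH:6][CH2:5][CH2:8]1`. C5-C8 forms and joins the two ends of the chain. The drawn product `C[Si](C)(C)O[C:4]1=[CH:1][CH:3]=[CH:6][CH2:5][CH2:8]1` holds a six-membered ring. Along the chain the double bonds shift: C6-C3 and C1-C4 each rise to a double bond, while C5-C6, C3-C1 and C4-C8 each drop to a single bond.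

The one thing we change is the group on C4. One member carries trimethylsiloxy, bound to C4 through its oxygen, and the other carries trifluoromethyl, bound through its carbon. C4 takes no new bond itself. It sits next to C8, the atom that does, and it stands in two of the shifting bonds.

What should that change do? The forecaster reasoned that the oxygen of the trimethylsiloxy group would enrich the C4-C8 double bond and ease the ring closure. It expected the trifluoromethyl group to pull density out of that bond and to leave the barrier near that of the unsubstituted parent or slightly above it. The forecaster also reasoned that the trimethylsiloxy group would disfavor the extended minimum of the chain. The forecaster thought less of the barrier would then go into coiling the chain. The forecaster concluded that the trimethylsiloxy member should have the lower barrier, and it guessed a size for the gap.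

Unless something else is named, an energy here is an electronic energy at ωB97M-V/def2-TZVP on geometries from B3LYP-D3(BJ)/def2-SVP in the gas phase, and a barrier is counted from the reactant at its lowest located minimum. The blind forecast that the trimethylsiloxy member would have the lower barrier does not hold: the barrier in electronic energy above the reactant at its lowest located minimum at ωB97M-V/def2-TZVP//B3LYP-D3(BJ)/def2-SVP in the gas phase for the trimethylsiloxy member, 30.5 kcal/mol, is higher than that for the trifluoromethyl member, 25.5 kcal/mol. As to the size of the separation, the blind forecast of 2.5 kcal/mol for the gap by which the trimethylsiloxy member would lie below the other, both barriers taken in electronic energy above the reactant at its lowest located minimum at ωB97M-V/def2-TZVP//B3LYP-D3(BJ)/def2-SVP in the gas phase, came out 7.5 kcal/mol too large. We keep one difference in view as we go on: the barrier in electronic energy above the reactant at its lowest located minimum at ωB97M-V/def2-TZVP//B3LYP-D3(BJ)/def2-SVP in the gas phase of the trimethylsiloxy member lies 5.0 kcal/mol above that of the trifluoromethyl member.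

Now we turn to the transition state of each member. The bond to ask about is C5-C8, the one that closes the ring beside the changed position. By bond order is meant the Wiberg bond order in the IAO basis, at B3LYP-D3(BJ)/def2-SVP. How far has this bond come in each member? The share of its change in bond order that C5-C8 has made at the transition state of the trifluoromethyl member, 41%, and that at the transition state of the trimethylsiloxy member, 41%, are about the same. And where does the saddle point sit along the step? The transition state is central in both members.

We walk on to the product end of the step, where the reaction energy in electronic energy between the separate, relaxed molecules of the two sides at ωB97M-V/def2-TZVP//B3LYP-D3(BJ)/def2-SVP in the gas phase for the trimethylsiloxy member, -20.9 kcal/mol, is higher than that for the trifluoromethyl member, -25.9 kcal/mol. One further pair of barriers goes on the board: the barrier in electronic energy above the reactant at its lowest located minimum at B3LYP-D3(BJ)/def2-SVP in the gas phase for the trifluoromethyl member, 24.0 kcal/mol, is lower than that for the trimethylsiloxy member, 28.5 kcal/mol.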